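At the reactant end of the path nothing has changed yet: there are two separate molecules, a carbene and an alkyne, with no bond between them. The reaction as drawn is `F[C:9]F.FC(F)(F)[C:5]#[C:1]c1ccc(Br)cc1>>FC(F)(F)[C:5]1=[C:1](c2ccc(Br)cc2)[C:9]1(F)F`. As drawn, from left to right, this step is an addition of a singlet carbene to an alkyne (a cyclopropene forms).

Take the carbene on its own, `F[C:9]F`. Its carbon, C9, carries two fluorine atoms and is bonded to those two atoms alone; it bears no hydrogen and no carbon group. The alkyne, `FC(F)(F)[C:5]#[C:1]c1ccc(Br)cc1`, has its triple bond between C5 and C1, and neither of these carbons carries a hydrogen. C5 bears a trifluoromethyl group, whose own carbon holds three fluorine atoms. C1 bears a benzene ring, joined directly to the triple bond, and that ring has a bromine on the carbon opposite the point of attachment. The two ends of the alkyne therefore carry different groups, and C9 has to bond to two carbons that are not alike.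

Now look across the arrow at the product, `FC(F)(F)[C:5]1=[C:1](c2ccc(Br)cc2)[C:9]1(F)F`. Read from left to right, the step takes two molecules to one. Two bonds form, C9-C5 and C9-C1, and both run from the carbene carbon to the alkyne carbons. C5-C1 is drawn as a triple bond in the alkyne and as a double bond in the product, and the two atoms stay joined. No bond breaks in the drawing. C1, C5 and C9 make up the ring of the cyclopropene. C9 now has four bonds: its two fluorine atoms, C5 and C1. C5 keeps the trifluoromethyl group, and C1 keeps the benzene ring with its bromine, so each end of the ring double bond carries the group it carried in the alkyne. The carbon-fluorine bonds and the carbon-bromine bond stand unchanged on both sides of the arrow. That leaves one question for the path: how far have the two new bonds to C9 come when it reaches its saddle point, and where does that stand among steps of this kind?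

A bond's progress is the share made of its change in Wiberg bond order from end to end of the path; the energies, electronic, in the gas phase, at B3LYP-D3(BJ)/def2-SVP, count from the complex of the two partners. 3.9 kcal/mol up to the saddle point, -54.4 kcal/mol from end to end of the path. The saddle point in numbers: C9-C5 2.15 Å (bond order 0.27) and C9-C1 2.69 Å (bond order 0.18). The 112 steps of its class, computed alike, have a median of 25% for how far the two forming bonds have come at the saddle point, and eight of ten lie between 19% and 36%; here it is 22% on the mean: this step lies inside that span. Cut in two at their median reaction energy, -65.7 kcal/mol, these steps part so: the more downhill half has its saddle points at a median of 25%, the other half at 28%: in this class the bonds have come less far at the saddle points of the more downhill steps; this step is of the less downhill half. Beside two other classes computed alike, from the most downhill on, each with its median reaction energy and the median of how far the bonds have come at its saddle points: this step's own class, 112 steps: -65.7 kcal/mol, 25%; 44 steps of the kind an uncatalysed four-centre hydrosilylation of an imine: -28.9 kcal/mol, 46%; 385 steps of the kind an azide-tetrazole ring closure: +0.9 kcal/mol, 36%. In this step's class the bonds have come within 11 points of the class's median in eight of ten or more of the steps: so much to allow for on a next step of the class; less far the more downhill that next step is. At the more reliable ωB97M-V/def2-TZVP the median reaction energy for the azide-tetrazole ring closure would be about -5 kcal/mol in place of +0.9 kcal/mol, so over half of the steps counted for it are downhill, not uphill.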